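Look at `C=C[NH:4][NH:6][CH:2](C)[OH:11]>>C=C/[N:4]=[NH+:6]/[CH-:2]C.[OH2:11]`: call it the first reaction, and go through its named atoms one by one. N4 is a nitrogen with three partners: a vinyl group, the hydrogen H4 and the neighbouring nitrogen N6. N6 is the other nitrogen of the hydrazine unit; it has a hydrogen of its own and is bonded to C2. C2 is a carbon with four different partners: N6, a methyl group, a hydrogen and the hydroxyl oxygen O11. O11 in turn holds the hydroxyl hydrogen. So you have a chain: a vinyl group, two nitrogens in a row, then a carbon that bears both a nitrogen and a hydroxyl group. What changes? N4-H4 breaks, C2-O11 breaks, and O11-H4 forms. The hydroxyl group picks up H4 and departs as water, `[OH2:11]`. What is left is `C=C/[N:4]=[NH+:6]/[CH-:2]C`: the vinyl group is still on N4, the two nitrogens are now drawn with a double bond between them, N6 carries a formal positive charge and C2 a formal negative one. Two bonds break and one forms, and one molecule has turned into two. While you are there, count the bonds to hydrogen in the reactant: three on the vinyl group, one on each nitrogen, one on C2, three on the methyl group and one on O11, ten altogether.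

Now `C[C:1](=O)[NH:7][C:10](=O)[NH2:13]>>C[C:1](=O)[NH2:13].O=[C:10]=[NH:7]`, the second reaction. C1 is the carbonyl carbon of an acetyl group: it bears a methyl group, a doubly bonded oxygen and N7. N7 is a nitrogen with one hydrogen, placed between two carbonyl carbons, C1 and C10. C10 is the other carbonyl carbon, and its remaining partner is N13, an amino group with two hydrogens at the end of the chain. The molecule is acetylurea. Here C1-N13 forms, N7-C1 breaks and C10-N13 breaks, and N7-C10 rises to a double bond. The amino group moves from one carbonyl carbon to the other. The reacting atoms C1, N7, C10 and N13 form a ring of four at the transition state. At the end you have acetamide, `C[C:1](=O)[NH2:13]`, in which C1 holds N13 where it held N7, and isocyanic acid, `O=[C:10]=[NH:7]`, in which C10 is doubly bonded both to its oxygen and to N7. The bonds to hydrogen are three on the methyl group, one on N7 and two on N13, six altogether. In the products the methyl group has the same three hydrogens, N7 its one and N13 its two.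

Set the two drawings side by side. Both reactants are open chains, both contain two nitrogens, and both release a neutral molecule of a few atoms. The differences are many. The first molecule has a carbon-carbon double bond, a nitrogen-nitrogen bond and a hydroxyl group; the second has none of these and shows two carbonyl groups in their place. The fragment that remains in the first reaction is drawn with separated formal charges, while both products of the second reaction are drawn uncharged. In the first reaction the departing molecule is put together from a hydroxyl group and a hydrogen fetched from the nitrogen next but one to the carbon; in the second reaction a whole amino group moves across from one carbonyl carbon to the other. Of the features you have just read off, in the first reaction a hydrogen is among the atoms whose bonds form or break, in the second reaction none is; both start from one molecule and end as more than one.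

Each barrier is counted from the minimum at the reactant end of the path; all stand at ωB97M-V/def2-TZVP on geometries from B3LYP-D3(BJ)/def2-SVP in the gas phase. Temperature 298.15 K; zero-point and thermal terms from a frequency calculation at B3LYP-D3(BJ)/def2-SVP. The barrier of the first reaction, kind by kind, in kcal/mol: 46.7 (electronic energy), 42.3 (with zero-point energy), 42.2 (enthalpy), 42.8 (free energy, harmonic, 1 atm), 42.5 (free energy, low modes after Grimme, 1 M). From electronic energy to free energy, the second reaction's barrier in kcal/mol reads 48.3 (electronic energy), 46.7 (zero-point energy added), 46.3 (enthalpy), 47.4 (free energy, harmonic, 1 atm), 47.2 (free energy, low modes after Grimme, 1 M). Moving the standard state from 1 atm to 1 M leaves both free-energy barriers as they are: in each reaction one species goes in and one saddle point comes out. Apart from the standard state, the last step moves the first reaction's barrier by -0.3 and the second's by -0.2 kcal/mol: the low modes' treatment after Grimme.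

With the water elimination and the amino transfer set next to each other, in electronic energy the second reaction's barrier is the higher by 1.6 kcal/mol, in free energy (low modes after Grimme, 1 M) by 4.7 kcal/mol: the gap has grown by 3.1 kcal/mol. H4 travels from N4 to O11, and the first reaction's zero-point step, -4.4 kcal/mol, lies between the first and the last tenth of the 320 reactions from one molecule, where a hydrogen goes from nitrogen to oxygen: median -3.6, first and last tenth -4.7 and -2.2 kcal/mol. C1, N7, C10 and N13 make up the ring of four, and the second reaction's zero-point step, -1.6 kcal/mol, lies between the first and the last tenth of the 2,894 reactions from one molecule with no hydrogen among the atoms whose bonds form or break, whose changing bonds close a ring of four: median -1.9, first and last tenth -3.3 and -0.8 kcal/mol. Put the hydrazine chain beside acetylurea again, and zero-point energy shifts the first reaction's barrier by -4.4 and the second reaction's by -1.6 kcal/mol; 2.8 kcal/mol lies between the two steps, and the lower one is the first reaction's. Recall your count of the bonds to hydrogen in each reactant: the first reaction has ten modes above 2,500 cm-1 in the reactant and nine at the saddle point; the second has six and six; in both the first count equals the number of bonds to hydrogen atoms. N4-H4 is the bond to hydrogen that breaks, and the modes above 2,500 cm-1 move the first reaction's barrier by -4.9 and the second's by -0.4 kcal/mol: the first reaction's part is the lower by 4.5 kcal/mol; all other modes together move the first's by +0.5 and the second's by -1.2 kcal/mol. For a pair made of a water elimination and an amino transfer, as in 78 of 100 pairs of this kind, the reaction with a hydrogen among the atoms whose bonds form or break has the lower zero-point step. The modes above 2,500 cm-1 are the stretches of the bonds to hydrogen; in the first reaction the hydrogen whose bond breaks has no such stretch at the saddle point, and that stretch's zero-point energy comes off the barrier.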